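Start with the drawing, and look at what sits on the reacting atoms: `C[N-:9][N+:7]#[C:1]C(F)(F)F.C[C:6]#[C:4]c1ccoc1>>C[n:9]1[n:7][c:1](C(F)(F)F)[c:6](C)[c:4]1-c1ccoc1`. As drawn, from left to right, this step is a 1,3-dipolar cycloaddition of a nitrile imine to an alkyne. What does the nitrile imine `C[N-:9][N+:7]#[C:1]C(F)(F)F` bring? It brings a chain of three atoms, N9, N7 and C1. N9 bears a methyl group and the formal negative charge, N7 bears the formal positive charge, and C1 bears a trifluoromethyl group, with a triple bond drawn between N7 and C1. And the alkyne `C[C:6]#[C:4]c1ccoc1`? Its triple bond runs between C6 and C4. C6 bears a methyl group, and C4 bears a furan ring, attached through a ring carbon that has no bond to the ring oxygen. Notice that each of the four atoms at the ends of these two units carries a group, and none of them carries a hydrogen.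

Which bonds must form? You can read two off the labels. C1-C6 forms, joining the carbon with the trifluoromethyl group to the alkyne carbon with the methyl group. N9-C4 forms, joining the methylated nitrogen to the carbon with the furan ring. What becomes of the two triple bonds? C1-N7 and C6-C4 are each a ring bond in the product, and you can draw each of them as a double bond. The formal charges are gone in the product `Cc1c(C(F)(F)F)nn(C)c1-c1ccoc1`, and what is new in it is a pyrazole ring of five atoms, closed by those two bonds.

Geometries from B3LYP-D3(BJ)/def2-SVP; on them electronic energies in the gas phase, barriers from the separated molecules. This step's barrier is 4.0 kcal/mol at B3LYP-D3(BJ)/def2-SVP and 9.1 kcal/mol at ωB97M-V/def2-TZVP: it moves by +5.1 kcal/mol. Its class, 112 steps computed alike, has a median of +3.6 kcal/mol for that change, with eight of ten from +2.6 kcal/mol to +4.8 kcal/mol: this step lies over the upper end of that span. What carries over to a next step computed alike is the barrier at B3LYP-D3(BJ)/def2-SVP plus the class's median, with an allowance of 1.2 kcal/mol, as an estimate of the barrier at ωB97M-V/def2-TZVP: the sum lay that near in eight of ten or more of the steps counted. With nothing added this step's barriers at B3LYP-D3(BJ)/def2-SVP and at ωB97M-V/def2-TZVP lie 5.1 kcal/mol apart; the sum with the median, 7.6 kcal/mol, is 1.5 kcal/mol off, outside the allowance. None of the 112 steps counted is this step.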